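Question: how high is the barrier for the addition of `O=[C:9]=[O:2]` to `C[C:4](C)=[C:7]=[NH:8]` that gives `CC(C)(C#N)C(=O)O`, and what does the transition state look like?

A forecaster was shown the drawn structures, the list of bonds that change, the method and the medium. It saw no energy, no length and no bond order from the calculation. The structures alone say this. Partner A is `C[C:4](C)=[C:7]=[NH:8]`, which bears C4, H8, C7 and N8, and partner B is `O=[C:9]=[O:2]`, which bears O2 and C9. C4 carries two methyl groups and is joined to C7, which is joined to N8, and N8 carries H8. On the way to the product C4-C9 forms, O2-H8 forms and N8-H8 breaks. The reacting atoms C4, C7, N8, H8, O2 and C9 close a ring of six atoms at the transition state.

The forecaster reasoned that the hydrogen would pass from nitrogen to oxygen while C4 attacks C9 within this ring. It reasoned that partner B should be a sluggish electrophile that would have to bend out of its linear shape. The forecaster thought that C4 would be hampered on becoming a quaternary centre. It expected the hydrogen transfer to be a demanding component too, since the forecaster judged the donor only moderately acidic and the receiving oxygen a weak base. From what transfers of this kind between neutral closed-shell partners should cost, the forecaster inferred its value for the barrier. For the geometry, the forecaster argued that the methyl groups would make C4 nucleophilic enough for the new carbon-carbon bond to be reasonably advanced. It pictured the hydrogen roughly midway between nitrogen and oxygen, with its old bond stretched. The forecaster concluded that the transition state would be central.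

Now the calculation, beginning with geometry. The optimised saddle point has C4-C9 measuring 2.01 Å at the transition state, against C4-C9 measuring 1.56 Å at the product end of the path. On the carbon-carbon distance, the blind forecast of 2.05 Å for C4-C9 at the transition state is 0.04 Å longer than the calculated value and counts as a hit. The bond to hydrogen starts with N8-H8 measuring 1.03 Å at the reactant end of the path, and the saddle point shows N8-H8 measuring 1.21 Å at the transition state. The forecast of 1.25 Å for N8-H8 is 0.04 Å longer than the calculated value and counts as a hit. The other side of the hydrogen is described by O2-H8 measuring 1.34 Å.

How far have the bonds come? A convention is needed here: the bond orders are of Wiberg's kind, in the IAO basis and the charges are IAO charges, at B3LYP-D3(BJ)/def2-SVP. In these terms C4-C9 has covered 48% of the way to its product bond order at the transition state, O2-H8 has covered 41% of the way to its product bond order and N8-H8 has covered 44% of the way to its product bond order. Over the set, the three forming and breaking bonds have made 44% of their change in bond order on average. As to the place of the saddle point on the path, the blind forecast that the transition state would be central holds: the saddle point is central.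

The energy remains. For the convention, what follows is electronic energy at ωB97M-V/def2-TZVP on geometries from B3LYP-D3(BJ)/def2-SVP in the gas phase wherever nothing else is named, with each barrier counted from the complex of the two partners. The step ends with a -10.7 kcal/mol reaction energy in electronic energy between the minima at the two ends of the path at ωB97M-V/def2-TZVP//B3LYP-D3(BJ)/def2-SVP in the gas phase. The climb comes out as a barrier in electronic energy above the complex of the two partners at ωB97M-V/def2-TZVP//B3LYP-D3(BJ)/def2-SVP in the gas phase that comes to 30.9 kcal/mol. For this quantity the blind forecast of 30.0 kcal/mol for the barrier in electronic energy above the complex of the two partners at ωB97M-V/def2-TZVP//B3LYP-D3(BJ)/def2-SVP in the gas phase lies 0.9 kcal/mol under the calculated value and counts as a hit.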